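The bonds to be made and broken can be read from the labels of this reaction: `CC(=O)[N-:5][N+:6](C)=[CH2:1].CO[CH:9]=[CH2:7]>>CO[C@@H:9]1[CH2:1][N:6](C)[N:5](C(C)=O)[CH2:7]1`.

The step drawn here, read from left to right, is a 1,3-dipolar cycloaddition of an azomethine imine to an alkene.

Which bonds have to be made? Two bonds form. C1-C9 joins the methylene carbon of the azomethine imine to the alkene carbon that bears the methoxy group. N5-C7 joins the negatively charged nitrogen to the methylene end of the alkene.

Which bonds have to give way? No bond breaks outright in the drawn structures. C1-N6 drops to a single bond, and C9-C7 drops to a single bond. N5 and N6 are joined on both sides of the arrow.

What does the azomethine imine bear at its reacting atoms? C1 carries two hydrogens and no other group. N6 has a formal positive charge and bears a methyl group, besides its double bond to C1 and its single bond to N5. N5 has a formal negative charge and bears an acetyl group, attached through the carbonyl carbon.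

What does the alkene bear? C9 carries one hydrogen and a methoxy group, attached through its oxygen. C7 carries two hydrogens. The methoxy group is the one substituent on this alkene.

What stands at the end of the step? The product is neutral, with no formal charge left on either nitrogen. It contains a five-membered ring. Going round that ring, the atoms are C9, C1, N6, N5 and C7, and C7 is bonded back to C9. The two nitrogens are neighbours in the ring, and the two carbons C1 and C7 are now ring methylene groups, each attached to one nitrogen and to C9. The methoxy group is still on C9, the methyl group on N6 and the acetyl group on N5. C9 is a stereocentre, drawn with one defined configuration.

What shape does the step take on its way from one side to the other? The transition state of this step is endo.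

Counted from the complex of the two partners, the energies are electronic, at B3LYP-D3(BJ)/def2-SVP in the gas phase; how far a bond has come is measured by the share made of its change in Wiberg bond order from end to end of the path. 12.0 kcal/mol is the barrier, -38.3 kcal/mol the reaction energy. The saddle point in numbers: C1-C9 2.23 Å (bond order 0.35) and N5-C7 2.24 Å (bond order 0.30). There the two forming bonds have come 33% of their way on the mean; in its class, 120 steps computed alike, the median is 31% and eight of ten lie between 27% and 34%: this step lies at the upper edge of that span, within a point of its end. Cut in two at their median reaction energy, -37.5 kcal/mol, these steps stand so: the more downhill half has its saddle points at a median of 31%, the other half at 32%: within a point of each other: in this class the two halves do not part; this step is of the more downhill half. Three classes, computed alike and ordered by their median reaction energies, each with that median and, behind it, the median of how far the bonds have come at its saddle points: this step's own class, 120 steps: -37.5 kcal/mol, 31%; 209 steps of the kind a four-electron ring opening of a 2H-oxete: -27.6 kcal/mol, 48%; 42 steps of the kind a Chugaev elimination: +2.6 kcal/mol, 45%. Eight of ten or more of the steps of this step's class keep within 4 points of its median; allow for as much on a next step of the class.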